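One group differs, and I start there. The methoxymethyl member is `[CH2:4]=[CH:5][C@H:3](COC)[O:7][C:9](=[CH2:2])C`. The 2-furyl member is `[CH2:4]=[CH:5][C@H:3]([O:7][C:9](=[CH2:2])C)c1ccco1`. Both carry a vinyl group on C3 and an oxygen, O7, that links C3 to C9. C9 bears a methyl group and the methylene end C2. The varied group stands on C3. O7-C3 breaks in this step. I place the change on an atom that loses a bond.

Now the rest of the bookkeeping. The new bond is C2-C4, joining two methylene ends. C9-O7 rises to a double bond. C3-C5 rises to a double bond. C2-C9 drops to a single bond. C5-C4 drops to a single bond. Six atoms are in play: O7, C3, C5, C4, C2 and C9.

I have four questions. What does the change on C3 do to the barrier? What happens at O7-C3? What happens at C2-C4, a bond that does not touch C3? Where does the step end?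

The barrier comes next, and I fix my energies. Unless something else is named, an energy here is an electronic energy at ωB97M-V/def2-TZVP on geometries from B3LYP-D3(BJ)/def2-SVP in the gas phase, and a barrier is counted from the reactant at its lowest located minimum. In the calculation, from the 2-furyl member to the methoxymethyl member the barrier in electronic energy above the reactant at its lowest located minimum at ωB97M-V/def2-TZVP//B3LYP-D3(BJ)/def2-SVP in the gas phase goes up by 1.5 kcal/mol, from 28.6 kcal/mol to 30.1 kcal/mol.

Now I look at each transition state. Bond orders are Wiberg bond orders in the IAO basis and charges are IAO charges, at B3LYP-D3(BJ)/def2-SVP. The group stands on C3. The bond I ask about next is O7-C3, and then I take the charges on the reacting atoms. The two members are about the same in the share of its change in bond order that O7-C3 has made, the charge on C2, the charge on O7, the charge on C3 and the charge on C4, all at the transition state.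

Then I turn to C2-C4. How far has it come in each member? The share of its change in bond order that C2-C4 has made at the transition state of the methoxymethyl member, 29%, is larger than that at the transition state of the 2-furyl member, 22%.

I keep both bonds in view now. Within each member, which of the two has come further? At the transition state of the methoxymethyl member, C2-C4 is less advanced than O7-C3, and O7-C3 is further along than C2-C4 at the transition state of the 2-furyl member.

That leaves the end of the step. Each product has a ketone at C9, and the varied group now stands on the double bond at C3. The reaction energy in electronic energy between the separate, relaxed molecules of the two sides at ωB97M-V/def2-TZVP//B3LYP-D3(BJ)/def2-SVP in the gas phase for the methoxymethyl member, -19.5 kcal/mol, is higher than that for the 2-furyl member, -25.0 kcal/mol.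

One look remains, at the pair of barriers again. The barrier in electronic energy above the reactant at its lowest located minimum at B3LYP-D3(BJ)/def2-SVP in the gas phase for the 2-furyl member, 21.2 kcal/mol, is lower than that for the methoxymethyl member, 23.8 kcal/mol.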